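Question: for the cycloaddition `CO[C:5]([CH:2]=[CH2:6])=[CH2:1].O=C1OC[CH:9]=[CH:3]1>>CO[C:5]1=[CH:2][CH2:6][C@H:3]2C(=O)OC[C@H:9]2[CH2:1]1`, how high is the barrier at the level of the geometry, and what does each further level give for the same step?

At the saddle point the reacting atoms C1, C5, C2, C6, C3 and C9 form a ring of six atoms, and its shape is exo. The diene `CO[C:5]([CH:2]=[CH2:6])=[CH2:1]` carries a methoxy group on C5, and its two methylene ends are C1 and C6. The partner `O=C1OC[CH:9]=[CH:3]1` is a five-membered lactone whose ring double bond joins C3 and C9; C3 stands next to the carbonyl carbon, C9 next to the ring methylene group that is bonded to oxygen. Read from the drawn structures, two bonds form: C6-C3 is a new bond, and C1-C9 is a new bond. Within the diene C6-C2 drops to a single bond, C5-C1 drops to a single bond, and C2-C5 rises to a double bond. In the lactone C3-C9 drops to a single bond. The product `CO[C:5]1=[CH:2][CH2:6][C@H:3]2C(=O)OC[C@H:9]2[CH2:1]1` is bicyclic, with a new six-membered carbon ring fused to the lactone along the bond between C3 and C9.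

The saddle point and the minima on both sides were optimised once, and every further level is a single point on those structures. For the energies, the level is B3LYP-D3(BJ)/def2-SVP in the gas phase and the energies are given in electronic energy, unless something else is named; a barrier is counted from the separated molecules. How high does the saddle point stand at the geometry's own level? The calculation finds a barrier of 15.3 kcal/mol in electronic energy above the separated molecules at B3LYP-D3(BJ)/def2-SVP in the gas phase. What does the step give back there? The answer is a reaction energy in electronic energy between the separate, relaxed molecules of the two sides at B3LYP-D3(BJ)/def2-SVP in the gas phase that comes to -44.4 kcal/mol.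

What comes of a change of basis set alone? The single points yield a barrier of 18.9 kcal/mol in electronic energy above the separated molecules at B3LYP-D3(BJ)/def2-TZVP//B3LYP-D3(BJ)/def2-SVP in the gas phase. Against the starting level, going from B3LYP-D3(BJ)/def2-SVP to B3LYP-D3(BJ)/def2-TZVP//B3LYP-D3(BJ)/def2-SVP, in electronic energy in the gas phase, raises the barrier, counted from the separated molecules, by 3.6 kcal/mol. The two sides of the step are then separated by a reaction energy in electronic energy between the separate, relaxed molecules of the two sides at B3LYP-D3(BJ)/def2-TZVP//B3LYP-D3(BJ)/def2-SVP in the gas phase that comes to -35.7 kcal/mol.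

Next, what of the second functional with the first basis set? Here the step has a barrier of 19.3 kcal/mol in electronic energy above the separated molecules at ωB97X-D/def2-SVP//B3LYP-D3(BJ)/def2-SVP in the gas phase. In terms of the shift, going from B3LYP-D3(BJ)/def2-SVP to ωB97X-D/def2-SVP//B3LYP-D3(BJ)/def2-SVP, in electronic energy in the gas phase, raises the barrier, counted from the separated molecules, by 4.0 kcal/mol. Alongside it stands a reaction energy in electronic energy between the separate, relaxed molecules of the two sides at ωB97X-D/def2-SVP//B3LYP-D3(BJ)/def2-SVP in the gas phase that comes to -52.0 kcal/mol.

Finally, what if both are changed? The computed result is a barrier of 22.7 kcal/mol in electronic energy above the separated molecules at ωB97X-D/def2-TZVP//B3LYP-D3(BJ)/def2-SVP in the gas phase, with a reaction energy in electronic energy between the separate, relaxed molecules of the two sides at ωB97X-D/def2-TZVP//B3LYP-D3(BJ)/def2-SVP in the gas phase that comes to -43.6 kcal/mol. Going from B3LYP-D3(BJ)/def2-SVP to ωB97X-D/def2-TZVP//B3LYP-D3(BJ)/def2-SVP, in electronic energy in the gas phase, raises the barrier, counted from the separated molecules, by 7.4 kcal/mol.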